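Notes to self on this step: `N#Cc1ccc(-c2cccc[c:8]2[N+:7]#[C-:5])cc1>>N#Cc1ccc(-c2cccc[c:8]2[C:5]#[N:7])cc1`.

First thought on seeing these structures: the forecaster pictured the isocyano group on C8 swinging around, so that C5 would take the place of N7 on the ring.

The step drawn here, read from left to right, is a rearrangement of an isocyanide to a nitrile.

What the drawing gives, before anything else. Two six-membered rings are joined by a single bond. One ring carries a cyano group para to that link. The other carries the isocyano group on C8, and C8 stands right beside the link. In the reactant as drawn, N7 has a formal positive charge and C5 a formal negative charge. In the product as drawn, neither atom has a formal charge. A triple bond inside the group is drawn on both sides. C8-C5 forms and C8-N7 breaks.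

The forecaster expected one concerted shift through a triangular transition state. C8 would be bound partly to both N7 and C5 at that point. The two-atom unit was thought to stay almost intact and slide sideways across C8. The forecaster reasoned that the pi system of the ring should help the aryl carbon migrate while the old bond loosens. It reasoned that the cyanophenyl ring should weaken that help slightly and push the barrier up a little. The forecaster argued that the twist between the two rings would keep this effect small. The forecaster concluded that the barrier should lie in the range it thought normal for aryl isocyanides.

For the geometry the forecaster expected a nearly symmetric triangle. It reasoned that C8 would sit roughly above the middle of the two-atom unit, since the distance inside that unit should be short. Both partial bonds should then be long and of like length. The forecaster reasoned that a strongly exothermic step should lean toward the reactant side; it concluded that the two comparable partial bonds should still make the transition state central.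

Now the calculation. The level is ωB97M-V/def2-TZVP//B3LYP-D3(BJ)/def2-SVP in the gas phase and the energies are given in electronic energy, unless something else is named; a barrier is counted from the minimum at the reactant end of the path.

The path has a single stage. The climb comes out as a 37.1 kcal/mol barrier in electronic energy above the minimum at the reactant end of the path at ωB97M-V/def2-TZVP//B3LYP-D3(BJ)/def2-SVP in the gas phase. The blind forecast of 37.0 kcal/mol for the barrier in electronic energy above the minimum at the reactant end of the path at ωB97M-V/def2-TZVP//B3LYP-D3(BJ)/def2-SVP in the gas phase came out 0.1 kcal/mol too low, which counts as a hit. The step as a whole comes with a reaction energy of -19.9 kcal/mol in electronic energy between the minima at the two ends of the path at ωB97M-V/def2-TZVP//B3LYP-D3(BJ)/def2-SVP in the gas phase.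

On to the geometry, starting with the forming bond. The optimised structures have C8-C5 at 1.44 Å at the product end of the path and C8-C5 at 1.64 Å at the transition state. The forecast of 1.82 Å for C8-C5 came out 0.18 Å too long.

The breaking bond is next. Here the calculation has C8-N7 at 1.38 Å at the reactant end of the path and C8-N7 at 1.79 Å at the transition state. The forecast of 1.80 Å for C8-N7 came out 0.01 Å too long, which counts as a hit.

Then the electronic side of the three atoms. Charges are IAO charges and bond orders are Wiberg bond orders in the IAO basis, at B3LYP-D3(BJ)/def2-SVP. The ring carbon shows a charge of 0.08 e on C8 at the reactant end of the path and a charge of 0.09 e on C8 at the transition state. The nitrogen shows a charge of -0.10 e on N7 at the reactant end of the path and a charge of -0.18 e on N7 at the transition state. The carbon of the migrating group shows a charge of -0.07 e on C5 at the reactant end of the path and a charge of -0.05 e on C5 at the transition state.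

Last comes the look of the transition state. The computed structure has a C8-C5 bond order of 0.69 and a C8-N7 bond order of 0.45. C8-C5 stands at 62% of its change in bond order, and C8-N7 stands at 59% of its change in bond order. On average the two forming and breaking bonds stand at 61% of their change in bond order. The calculation also has a synchronicity of 0.97 at the transition state. The blind forecast that the transition state would be central does not hold: this is a late transition state.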